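In `CC[C@@H]1[C@@H]([N+](=O)[O-])[C@@H:7]2[CH:3]=[CH:4][C@H:2]1[C:6](=O)[O:5]2` the atom C7 carries the ring oxygen O5 and the atom C2 carries the carbonyl carbon C6. The ring carbon next to C7 bears the nitro group, and the ring carbon next to C2 bears the ethyl group. C3 and C4, joined by a double bond, link C7 to C2. The whole step as drawn is `CC[C@@H]1[C@@H]([N+](=O)[O-])[C@@H:7]2[CH:3]=[CH:4][C@H:2]1[C:6](=O)[O:5]2>>O=[C:6]=[O:5].CC[C@@H]1[C@@H]([N+](=O)[O-])[CH:7]=[CH:3][CH:4]=[CH:2]1`.

As drawn, from left to right, this step is a retro-Diels-Alder loss of carbon dioxide from the bicyclic adduct of a 2-pyrone and an alkene.

Which bonds change? C2-C6 breaks and C7-O5 breaks. C3-C7 rises to a double bond, C2-C4 rises to a double bond, and C4-C3 drops to a single bond. O5-C6 rises to a double bond in the carbon dioxide that leaves. What remains is a six-membered carbon ring with two conjugated double bonds.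

How high should the barrier be? The forecaster pictured a concerted passage through a cyclic transition state and expected that to keep the barrier in check. The forecaster reasoned that the very stable carbon dioxide and the conjugated diene would ease the passage. The forecaster judged the nitro and ethyl groups of small influence since neither would be conjugated with the breaking bonds.

How much energy should the step release? The forecaster thought that the stability of carbon dioxide should favour the loss. It reasoned that the exchange of two single bonds for two double bonds should temper the energy released.

What does the calculation say about the height? Here energies are given in electronic energy at ωB97M-V/def2-TZVP//B3LYP-D3(BJ)/def2-SVP in the gas phase and a barrier is counted from the reactant at its lowest located minimum, unless something else is named. In the calculation the saddle point shows a 39.5 kcal/mol barrier above the reactant at its lowest located minimum, in electronic energy at ωB97M-V/def2-TZVP//B3LYP-D3(BJ)/def2-SVP in the gas phase. The blind forecast of 30.0 kcal/mol for the barrier in electronic energy above the reactant at its lowest located minimum at ωB97M-V/def2-TZVP//B3LYP-D3(BJ)/def2-SVP in the gas phase came out 9.5 kcal/mol too low.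

What happens when the kind of energy changes? The first correction brings a 36.9 kcal/mol barrier above the reactant at its lowest located minimum, in electronic energy with zero-point energy at ωB97M-V/def2-TZVP//B3LYP-D3(BJ)/def2-SVP in the gas phase. Next comes a 37.2 kcal/mol barrier above the reactant at its lowest located minimum, in enthalpy at ωB97M-V/def2-TZVP//B3LYP-D3(BJ)/def2-SVP in the gas phase.

The free energy of activation is the free-energy gap between the saddle point and the reactant, the quantity that enters a rate constant. The calculation has a 36.7 kcal/mol barrier above the reactant at its lowest located minimum, in free energy (harmonic, 1 atm) at ωB97M-V/def2-TZVP//B3LYP-D3(BJ)/def2-SVP in the gas phase. The treatment of the low modes then gives a 36.7 kcal/mol barrier above the reactant at its lowest located minimum, in free energy (low modes after Grimme, 1 atm) at ωB97M-V/def2-TZVP//B3LYP-D3(BJ)/def2-SVP in the gas phase. The standard state is the last choice, and with it stand a 36.7 kcal/mol barrier above the reactant at its lowest located minimum, in free energy (harmonic, 1 M) at ωB97M-V/def2-TZVP//B3LYP-D3(BJ)/def2-SVP in the gas phase and a 36.7 kcal/mol barrier above the reactant at its lowest located minimum, in free energy (low modes after Grimme, 1 M) at ωB97M-V/def2-TZVP//B3LYP-D3(BJ)/def2-SVP in the gas phase.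

From where is the count taken? The minimum at the reactant end of the path is a starting point of its own. Counted from there, the saddle point lies at a 39.4 kcal/mol barrier above the minimum at the reactant end of the path, in electronic energy at ωB97M-V/def2-TZVP//B3LYP-D3(BJ)/def2-SVP in the gas phase.

Where does the step lead? The path ends with a -6.6 kcal/mol reaction energy between the minima at the two ends of the path, in electronic energy at ωB97M-V/def2-TZVP//B3LYP-D3(BJ)/def2-SVP in the gas phase. It also has a -10.1 kcal/mol reaction energy between the minima at the two ends of the path, in electronic energy at B3LYP-D3(BJ)/def2-SVP in the gas phase. The step shows a -2.9 kcal/mol reaction energy between the separate, relaxed molecules of the two sides, in electronic energy at ωB97M-V/def2-TZVP//B3LYP-D3(BJ)/def2-SVP in the gas phase. The blind forecast of -20.0 kcal/mol for the reaction energy in electronic energy between the separate, relaxed molecules of the two sides at ωB97M-V/def2-TZVP//B3LYP-D3(BJ)/def2-SVP in the gas phase came out 17.1 kcal/mol too low.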